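`c1ccc([C:2]2=[CH:9][C:1](=[O:5])[C:8](=[O:6])[O:7]2)c(C2OCCO2)c1>>c1ccc([C:2]([CH:9]=[C:1]=[O:5])=[O:7])c(C2OCCO2)c1.[C-:8]#[O+:6]`

`c1ccc(-c2ccccc2[C:2]2=[CH:9][C:1](=[O:5])[C:8](=[O:6])[O:7]2)nc1>>c1ccc(-c2ccccc2[C:2]([CH:9]=[C:1]=[O:5])=[O:7])nc1.[C-:8]#[O+:6]`

Each of the two reactions drawn here, read from left to right, is a loss of carbon monoxide from a furan-2,3-dione to an alpha-oxoketene.

The two reactants differ in one group: the 1,3-dioxolan-2-yl member carries a 1,3-dioxolan-2-yl group where the 2-pyridyl member carries a 2-pyridyl group. The former group is a saturated five-membered ring with two oxygen atoms, joined through the carbon between them; the latter is a six-membered ring with one nitrogen atom, joined through the carbon next to that nitrogen. Everything else in the two reactants is the same. Each is built on a five-membered ring of four carbon atoms and one oxygen atom, and this ring holds two neighbouring carbonyl groups and one carbon-carbon double bond. In this ring, O7 links C2 to C8, C8 bears O6, C1 bears O5, and C9 stands between C1 and C2. C2 is bonded to a benzene ring. The changed group stands on the ortho carbon of that benzene ring, three bonds from C2; it lies further off than any neighbour of a reacting atom. In both members, O7-C8 and C8-C1 break, and no new bond forms between separate atoms. C9-C2 drops to a single bond, while O7-C2 and C1-C9 each rise to a double bond and C8-O6 rises to a triple bond. The products are carbon monoxide, made up of C8 and O6, and an open-chain ketene in which C2 is a ketone carbon bearing the substituted benzene ring.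

Gaps of 1.0 kcal/mol or less are left uncalled; the two barriers have one kind of zero: the reactant at its lowest located minimum; the geometries come from B3LYP-D3(BJ)/def2-SVP for both kinds of energy, the harmonic frequencies from the same level; the barriers are told at B3LYP-D3(BJ)/def2-SVP, in the gas phase, all of them; zero-point-corrected means that the zero-point energy of the harmonic vibrations is added to the electronic energy.

The 1,3-dioxolan-2-yl member's barrier stands at 29.9 kcal/mol and the 2-pyridyl member's at 28.7 kcal/mol in electronic energy; the 2-pyridyl member's is the lower by 1.2 kcal/mol.

The 1,3-dioxolan-2-yl member comes to a barrier of 26.9 kcal/mol in the zero-point-corrected energy, the 2-pyridyl member to one of 25.8 kcal/mol; the gap is 1.1 kcal/mol, and the lower barrier is the 2-pyridyl member's.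

With the change of the kind of energy the 1,3-dioxolan-2-yl member's barrier moves by -3.0 kcal/mol and the 2-pyridyl member's by -2.9 kcal/mol; the 2-pyridyl member's barrier less the 1,3-dioxolan-2-yl member's makes a gap of -1.2 kcal/mol before the change and of -1.1 kcal/mol after, a move of 0.1 kcal/mol.

Across 345 counted pairs of 238 reactions in this class, a single barrier moves by a median of 2.8 kcal/mol, the gap of a pair by a median of 0.1 kcal/mol, signs left aside; eight of ten gaps keep within 0.2 kcal/mol; 196 of the pairs have a gap that is called in electronic energy: in the zero-point-corrected energy the order is kept in 191 of these, turned round in none and too close to call in 5; this pair is among those counted.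

With a further pair of the class in view, carry the gap over from electronic energy to the zero-point-corrected energy unchanged and allow 0.2 kcal/mol, which covers eight cases of ten; a single barrier is another matter: its median move, 2.8 kcal/mol, is at least twice the gap's, 0.1 kcal/mol; these numbers leave aside how near the harmonic treatment comes to the truth.

The gap of this pair moves by 0.1 kcal/mol, which lies within the 0.2 kcal/mol of eight in ten; and the order stands: the lower barrier is the 2-pyridyl member's in electronic energy and in the zero-point-corrected energy.

How often such an estimate holds was counted on some computed cases of the class; for further cases it may hold less often.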